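Looking at `c1cc(-c2nc3n(ccc(C[N:2](CC#C)C)c3)c2-c2nc(ncc2)N)ccc1F.C[CH2:5][Br:3]>>C#CC[N@+:2](C)(Cc1ccn2c(-c3ccnc(N)n3)c(-c3ccc(F)cc3)nc2c1)[CH2:5]C.[Br-:3]`, somebody who sees only the structures thinks first of the charges: two neutral partners on the left, a positively charged nitrogen and a bromide ion on the right. In kind, the step is a halide displacement at carbon by a tertiary amine. Two bonds change: N2-C5 forms and C5-Br3 breaks. The reacting nitrogen N2 bears a methyl group, a propargyl group and a methylene group on the fused ring system, and C5 is the methylene carbon of the bromoethane.

The forecaster pictured the lone pair of N2 attacking C5 from the back, with bromide pushed out in a single step. The forecaster reasoned that nothing around the partners would ease the growing separation of charge. The forecaster argued that the three groups on N2 and the methyl group beside C5 should raise the barrier. The forecaster assumed that the propargyl group and the fused ring should draw some density from N2 and make it a little less nucleophilic. Working the other way, the large ring framework should help carry the positive charge. The leaving bromide might also find weak contacts with nearby hydrogens, which should ease the barrier somewhat. The forecaster judged the effects on both sides and fixed on a single figure for the barrier.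

For the geometry, a step that separates charge should have a late transition state. The forecaster reasoned that C5-Br3 should be strongly stretched there. The forecaster thought that N2-C5 should remain longer than its final bond, with the groups around the two atoms keeping them apart.

Then comes the calculation. Barriers start from the complex of both partners, in gas-phase electronic energy, unless noted. The source of coordinates and energies is a neural network potential, OrbMol v2.

The step faces a 32.8 kcal/mol barrier. The blind forecast of 23.0 kcal/mol for the barrier lay 9.8 kcal/mol too low. The barrier belongs to one initial conformer.

Next comes the geometry of the saddle point. GFN2-xTB provided the Wiberg bond orders and the charges. The attacking nitrogen, the carbon and the bromine form an angle N2-C5-Br3 of 156° in the transition state. The two changing bonds appear as N2-C5 with a bond order of 0.36 at the transition state and C5-Br3 with a bond order of 0.50.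

The new bond measures N2-C5 at 1.53 Å in the path's last minimum and N2-C5 at 2.00 Å at the saddle. The forecast of 2.10 Å for N2-C5 lay 0.10 Å too long.

The carbon-bromine bond measures C5-Br3 at 1.96 Å at the start of the path and C5-Br3 at 2.58 Å at the saddle. The guess of 2.50 Å for C5-Br3 lay 0.08 Å too short. The potential approximates ωB97M-V with def2-TZVPD.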